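How high is the barrier for `C[N+:8](=[CH2:1])[N-:4]C(=O)C(F)(F)F.CC/[CH:7]=[CH:2]/C>>CC[C@@H:7]1[N:4](C(=O)C(F)(F)F)[N:8](C)[CH2:1][C@H:2]1C`, and how much does that number depend on the level of theory?

Start with the bonds. Two bonds form: C1-C2 and N4-C7. C1-N8 drops to a single bond, and C2-C7 drops to a single bond. In the drawing, N8 carries the positive formal charge and N4 the negative one. C1 is a methylene end on N8, and N4 bears a carbonyl group with a trifluoromethyl group on it. On the other partner, C7 carries an ethyl group and C2 a methyl group. The atoms C7, N4, N8, C1 and C2 then make a five-membered ring in the product.

The step drawn here, read from left to right, is a 1,3-dipolar cycloaddition of an azomethine imine to an alkene.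

The saddle point and the minima on both sides were optimised at B3LYP-D3(BJ)/def2-SVP, and the saddle point found there has the endo shape. Every other level is a single point on those geometries. So there are three questions to ask. How high is the barrier at the geometry's own level? What does each of the other levels give? And what is the shift at each one?

Unless something else is named, an energy here is an electronic energy at B3LYP-D3(BJ)/def2-SVP in the gas phase and a barrier is counted from the separated molecules. At the geometry's own level, the calculation finds a barrier of 4.5 kcal/mol at B3LYP-D3(BJ)/def2-SVP in the gas phase, in electronic energy, above the separated molecules. Leave the dispersion term off and the result is a barrier of 14.8 kcal/mol at B3LYP/def2-SVP//B3LYP-D3(BJ)/def2-SVP in the gas phase, in electronic energy, above the separated molecules. Another functional, on the same basis set and with the same kind of dispersion term, brings a barrier of 3.9 kcal/mol at PBE0-D3(BJ)/def2-SVP//B3LYP-D3(BJ)/def2-SVP in the gas phase, in electronic energy, above the separated molecules. Next comes one functional with two basis sets: a barrier of 7.7 kcal/mol at M06-2X/6-31G(d)//B3LYP-D3(BJ)/def2-SVP in the gas phase, in electronic energy, above the separated molecules, and then a barrier of 12.2 kcal/mol at M06-2X/def2-TZVP//B3LYP-D3(BJ)/def2-SVP in the gas phase, in electronic energy, above the separated molecules. The remaining level gives a barrier of 11.4 kcal/mol at ωB97M-V/def2-TZVP//B3LYP-D3(BJ)/def2-SVP in the gas phase, in electronic energy, above the separated molecules.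

Now the other end of the path, in the same order of levels. The geometry's own level has a reaction energy of -47.0 kcal/mol at B3LYP-D3(BJ)/def2-SVP in the gas phase, in electronic energy, between the separate, relaxed molecules of the two sides. The single point that leaves the dispersion term off has a reaction energy of -36.4 kcal/mol at B3LYP/def2-SVP//B3LYP-D3(BJ)/def2-SVP in the gas phase, in electronic energy, between the separate, relaxed molecules of the two sides, and the second functional has a reaction energy of -55.5 kcal/mol at PBE0-D3(BJ)/def2-SVP//B3LYP-D3(BJ)/def2-SVP in the gas phase, in electronic energy, between the separate, relaxed molecules of the two sides. The pair with two basis sets has a reaction energy of -53.5 kcal/mol at M06-2X/6-31G(d)//B3LYP-D3(BJ)/def2-SVP in the gas phase, in electronic energy, between the separate, relaxed molecules of the two sides, and then a reaction energy of -45.4 kcal/mol at M06-2X/def2-TZVP//B3LYP-D3(BJ)/def2-SVP in the gas phase, in electronic energy, between the separate, relaxed molecules of the two sides. The remaining level has a reaction energy of -48.3 kcal/mol at ωB97M-V/def2-TZVP//B3LYP-D3(BJ)/def2-SVP in the gas phase, in electronic energy, between the separate, relaxed molecules of the two sides.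

That leaves the shifts in the barrier. Begin with the dispersion term: at B3LYP-D3(BJ)/def2-SVP, in electronic energy, the D3(BJ) dispersion term lowers the barrier, counted from the separated molecules, by 10.3 kcal/mol. For the second functional, set against B3LYP-D3(BJ)/def2-SVP, PBE0-D3(BJ)/def2-SVP//B3LYP-D3(BJ)/def2-SVP moves the barrier, counted from the separated molecules, by 0.6 kcal/mol: the two values count as about the same; both barriers are in electronic energy in the gas phase. For the pair with two basis sets, set against B3LYP-D3(BJ)/def2-SVP, M06-2X/6-31G(d)//B3LYP-D3(BJ)/def2-SVP raises the barrier, counted from the separated molecules, by 3.2 kcal/mol; both barriers are in electronic energy in the gas phase. With the other basis set, set against B3LYP-D3(BJ)/def2-SVP, M06-2X/def2-TZVP//B3LYP-D3(BJ)/def2-SVP raises the barrier, counted from the separated molecules, by 7.7 kcal/mol; both barriers are in electronic energy in the gas phase. And for the remaining level, set against B3LYP-D3(BJ)/def2-SVP, ωB97M-V/def2-TZVP//B3LYP-D3(BJ)/def2-SVP raises the barrier, counted from the separated molecules, by 6.9 kcal/mol; both barriers are in electronic energy in the gas phase.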